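In the reactant `[H]/N=C(\C)[N:9]([C-:6]=[NH2+])[C:8](=C)C`, the central nitrogen N9 carries three carbon substituents. One is the carbon of an amidine-type unit that bears a methyl group and an imine nitrogen with its hydrogen. The next is C6, drawn with a formal negative charge and a double bond to a positively charged amino nitrogen, and bonded to nothing else besides N9. The last is C8, the inner carbon of an isopropenyl group, which holds a methyl group and a terminal methylene end. C6 and C8 are thus both attached to N9 and stand one atom apart. In the product `[H]/N=C(C)/[N:9]=[C:6](\N)[C:8](=C)C`, the isopropenyl group sits on C6, the formal charges are gone, the nitrogen on C6 is a neutral amino group, and N9 is joined to C6 by a double bond. Reading one structure against the other, the C8-N9 bond breaks and the C6-C8 bond forms, so the isopropenyl group shifts from nitrogen to the neighbouring carbon. All other connections between heavy atoms stay as drawn.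

How high is the saddle point of this shift, and what energy separates the two minima? An energy needs its convention stated beforehand: the level is B3LYP-D3(BJ)/def2-SVP in the gas phase and the energies are given in electronic energy, unless something else is named; a barrier is counted from the minimum at the reactant end of the path. For the migration, the optimised structures yield a barrier of 34.9 kcal/mol in electronic energy above the minimum at the reactant end of the path at B3LYP-D3(BJ)/def2-SVP in the gas phase. The product minimum lies at a -38.9 kcal/mol reaction energy in electronic energy between the minima at the two ends of the path at B3LYP-D3(BJ)/def2-SVP in the gas phase.

What do the remaining levels give as single points on these optimised structures? With the dispersion term left out, the calculation finds a barrier of 34.2 kcal/mol in electronic energy above the minimum at the reactant end of the path at B3LYP/def2-SVP//B3LYP-D3(BJ)/def2-SVP in the gas phase, along with a -40.2 kcal/mol reaction energy in electronic energy between the minima at the two ends of the path at B3LYP/def2-SVP//B3LYP-D3(BJ)/def2-SVP in the gas phase. As for the correction itself, at B3LYP-D3(BJ)/def2-SVP, in electronic energy, the D3(BJ) dispersion term moves the barrier, counted from the minimum at the reactant end of the path, by 0.7 kcal/mol, which counts as about the same. The third level gives a barrier of 38.2 kcal/mol in electronic energy above the minimum at the reactant end of the path at ωB97M-V/def2-TZVP//B3LYP-D3(BJ)/def2-SVP in the gas phase, and for the two minima a -36.3 kcal/mol reaction energy in electronic energy between the minima at the two ends of the path at ωB97M-V/def2-TZVP//B3LYP-D3(BJ)/def2-SVP in the gas phase. For the barrier, set against B3LYP-D3(BJ)/def2-SVP, ωB97M-V/def2-TZVP//B3LYP-D3(BJ)/def2-SVP raises the barrier, counted from the minimum at the reactant end of the path, by 3.3 kcal/mol, both in electronic energy in the gas phase.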